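`[CH2:2]1[N:5]([CH2:9][CH2:3][N:6]([CH2:1]1)[CH2:7]CCC)[c:4]1[s:8]nc2c1ncc(-c1ccc(c(OC)c1)OC)c2`

We begin at the saturated ring C3-C9-N5-C2-C1-N6, the part that folds. Here is the whole molecule on the board: `[CH2:2]1[N:5]([CH2:9][CH2:3][N:6]([CH2:1]1)[CH2:7]CCC)[c:4]1[s:8]nc2c1ncc(-c1ccc(c(OC)c1)OC)c2`. C1, C2, C3 and C9 are methylene carbons, each bonded to its ring neighbours and to hydrogens. On N6 hangs a butyl chain, entering through C7 and ending in a methyl group. On N5 sits C4, a carbon of an isothiazole ring that also holds S8. C4 is bonded to S8 and to a ring-fusion carbon, and these neighbours flank the bond N5-C4. The isothiazole is fused to a pyridine, whose nitrogen sits beside that fusion carbon. The pyridine carries a dimethoxyphenyl group. Energies and geometries stem from OrbMol v2 (a neural network potential). We follow the ring atoms first and keep the substituents on N5 and N6 in view. The step is a piperazine ring leaving its chair. That leaves us several questions for the board. Where does the butyl chain on N6 stand at the outset? Which shape does the ring head for? How deep is the pucker along the way? Does N5 open out as the ring passes the top? Does the isothiazole turn about N5-C4 there? What does the whole motion cost?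

In the chair, C7 on N6 is axial. The path starts from this chair, which need not be the lower one. From the chair the ring passes to a twist-boat. The ring's puckering amplitude is 0.53 Å in the chair, 0.59 Å at the top and 0.73 Å in the twist-boat. The angle sum at N5 reads 360° at the top, against about 350° in the chair and about 360° in the twist-boat. The tilt about N5-C4, counted from flat, is about 5° at the top. The potential mimics ωB97M-V with def2-TZVPD. Now we turn to the energies at the same points. Gas-phase electronic energy is meant, measured from the starting minimum. On its way out of the chair, the ring crosses a saddle point 5.6 kcal/mol above the start. The barrier is that of one initial conformer. The step ends 3.4 kcal/mol above its start. The twist-boat faces a barrier of 2.2 kcal/mol for the way back. The step ends short of the opposite chair, which was left out.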